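`C[CH:3](C)[N:2]1C[CH2:6]1`

A: Start with the bonds. C6-H6 breaks on the three-membered ring, C3-H3 breaks on the carbon that carries the two methyl groups, and H3-H6 forms, so the two hydrogens leave as `[H][H]`.

B: Show me the whole step with its labels.

A: `C[CH:3](C)[N:2]1C[CH2:6]1>>C[C:3](C)=[N+:2]1C[CH-:6]1.[H][H]`. The reactant is `C[CH:3](C)[N:2]1C[CH2:6]1`. N2 is a ring atom, and it joins C3 outside the ring to C6 inside it.

B: And the other product?

A: `C[C:3](C)=[N+:2]1[CH-:6]C1`. As drawn, C3-N2 rises to a double bond, N2 bears a formal positive charge and C6 a formal negative one. The small ring stays closed in both drawings.

B: So the atoms that react are H6, C6, N2, C3 and H3. How are they arranged at the saddle point?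

A: There they form a ring of five atoms, closed by the two hydrogens as they meet.

B: Two bonds to hydrogen are given up, and charges appear on neighbouring atoms. How high is the climb, and how much does the number move when the method changes?

A: The convention comes before any value: energies are given in electronic energy at B3LYP-D3(BJ)/def2-SVP in the gas phase, unless something else is named, and a barrier is counted from the minimum at the reactant end of the path. The saddle point and the minima on both sides were optimised there, and the other methods are single points on those structures.

B: Then the geometry's own value, please.

A: The calculation gives a 78.0 kcal/mol barrier in electronic energy above the minimum at the reactant end of the path at B3LYP-D3(BJ)/def2-SVP in the gas phase. For the two ends of the path it gives a reaction energy of 68.1 kcal/mol in electronic energy between the minima at the two ends of the path at B3LYP-D3(BJ)/def2-SVP in the gas phase.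

B: What remains when the dispersion correction is taken out of that functional?

A: The calculation then gives a 79.7 kcal/mol barrier in electronic energy above the minimum at the reactant end of the path at B3LYP/def2-SVP//B3LYP-D3(BJ)/def2-SVP in the gas phase. Put as a difference, at B3LYP-D3(BJ)/def2-SVP, in electronic energy, the D3(BJ) dispersion term lowers the barrier, counted from the minimum at the reactant end of the path, by 1.8 kcal/mol.

B: Now change functional and basis set. Which one next?

A: The next functional yields an 86.8 kcal/mol barrier in electronic energy above the minimum at the reactant end of the path at M06-2X/def2-TZVP//B3LYP-D3(BJ)/def2-SVP in the gas phase. Against the starting value, going from B3LYP-D3(BJ)/def2-SVP to M06-2X/def2-TZVP//B3LYP-D3(BJ)/def2-SVP, in electronic energy in the gas phase, raises the barrier, counted from the minimum at the reactant end of the path, by 8.9 kcal/mol.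

B: And its reaction energy?

A: The same single points give a reaction energy of 73.6 kcal/mol in electronic energy between the minima at the two ends of the path at M06-2X/def2-TZVP//B3LYP-D3(BJ)/def2-SVP in the gas phase.

B: One functional is left. What does it say about the two ends of the path?

A: It gives a reaction energy of 75.9 kcal/mol in electronic energy between the minima at the two ends of the path at ωB97M-V/def2-TZVP//B3LYP-D3(BJ)/def2-SVP in the gas phase.

B: And the barrier?

A: There the calculation gives an 87.0 kcal/mol barrier in electronic energy above the minimum at the reactant end of the path at ωB97M-V/def2-TZVP//B3LYP-D3(BJ)/def2-SVP in the gas phase.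

B: How does that stand against the geometry's own value?

A: As computed, going from B3LYP-D3(BJ)/def2-SVP to ωB97M-V/def2-TZVP//B3LYP-D3(BJ)/def2-SVP, in electronic energy in the gas phase, raises the barrier, counted from the minimum at the reactant end of the path, by 9.0 kcal/mol.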